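`C[CH2:5][CH:1](N)[CH:7]=O`

An amino group and a formyl group sit on C1 of the reactant, and a methyl group sits on the neighbouring C5, in `C[CH2:5][CH:1](N)[CH:7]=O>>C/[CH:5]=[CH:1]\N.O=[CH2:7]`. In this step, as in every member of its class, a carbon-hydrogen bond forms, a carbon-carbon bond breaks, a carbon-hydrogen bond breaks and a carbon-carbon single bond becomes a double bond; the members are steps that start from one molecule, all from two public data sets and recomputed here. Membership goes by the changing bonds and by which of them share an atom, not by what else the molecule bears; the largest member has 10 non-hydrogen atoms.

The reactant `C[CH2:5][CH:1](N)[CH:7]=O` is an open-chain amino aldehyde of four carbons, and the step splits it into two molecules, `C/[CH:5]=[CH:1]\N` and `[CH2:7]=O`. C5 is a methylene carbon, and H5 is one of its two hydrogens. C1 bears one hydrogen beside its amino group, and C7 bears the carbonyl oxygen and one hydrogen. In the step, C5-H5 breaks and C7-H5 forms, which hands H5 from C5 to C7. C1-C7 breaks, and C1-C5 rises to a double bond. At the saddle point the reacting atoms C1, C7, H5 and C5 form a ring of four atoms. The new carbon-carbon double bond of the enamine links C5, bearing the methyl group and one hydrogen, to C1, bearing the amino group and one hydrogen, with the methyl and amino groups cis as drawn. The other product is formaldehyde, whose carbon C7 has gained H5 as its second hydrogen.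

Both barriers are electronic energies in the gas phase, counted from the minimum at the reactant end of the path, on geometries from B3LYP-D3(BJ)/def2-SVP. The barrier of this step: 69.6 kcal/mol at B3LYP/def2-SVP; 69.3 kcal/mol at B3LYP-D3(BJ)/def2-SVP; the move, -0.3 kcal/mol. Over 309 steps of the class, computed alike, that change has a median of -0.2 kcal/mol; its middle eight tenths run from -0.6 kcal/mol to +0.3 kcal/mol: this step lies inside that span. In the median the class hardly moves, by -0.2 kcal/mol: what matters is the allowance; take the barrier at B3LYP/def2-SVP of a next step computed alike and add the median of its class; the barrier at B3LYP-D3(BJ)/def2-SVP should lie within 0.5 kcal/mol of that: the sum lay that near in eight of ten or more of the steps counted. Taken as it is, this step's barrier at B3LYP/def2-SVP misses the one at B3LYP-D3(BJ)/def2-SVP by 0.3 kcal/mol; with the median added the sum reads 69.4 kcal/mol and misses by 0.1 kcal/mol: within the allowance. This step belongs to the 309 steps counted.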